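Start with the groups around the reacting atoms. The reactant `COC(=O)[C:7]1(C(=O)OC)[CH2:6][N:9]1c1cccc(Cl)c1` is a three-membered ring of two carbons and one nitrogen. One ring carbon, C7, carries two methyl ester groups and has no hydrogen. Each ester group is attached to C7 through its carbonyl carbon. The other ring carbon, C6, is a plain methylene, with two hydrogens and no other group on it. The ring nitrogen, N9, carries a phenyl ring with a chlorine at the meta position. So the ester-bearing carbon and the aryl-bearing nitrogen stand next to each other, and the methylene closes the ring between them.

The step as drawn is `COC(=O)[C:7]1(C(=O)OC)[CH2:6][N:9]1c1cccc(Cl)c1>>COC(=O)[C-:7](C(=O)OC)[N+:9](c1cccc(Cl)c1)=[CH2:6]`. Compare the two sides atom by atom. On the left, C6 is bonded to both C7 and N9; on the right, C6 is bonded to N9 alone. C7-C6 breaks, and the ring opens. No new bond forms between separate atoms anywhere in this step. N9-C6 rises to a double bond, so the methylene on the right is an end group tied to the nitrogen. The nitrogen stays bonded to the carbon with the esters, which leaves an open chain of three atoms: C7, then N9, then C6.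

The product `[CH2:6]=[N+:9](c1cccc(Cl)c1)[C-:7](C(=O)OC)C(=O)OC` has the same atoms as the reactant, so the two are isomers. It bears a formal plus charge on N9 and a formal minus charge on C7, and these two atoms are neighbours. The molecule as a whole stays neutral. The ester groups, the aryl ring and its chlorine are drawn the same way on both sides.

How high is the barrier to this ring opening?

No structure was relaxed in a solvent: each number there rests on single points at the gas-phase geometries and is set against the gas phase; energies are electronic, at B3LYP-D3(BJ)/def2-SVP, the barrier counted from the minimum at the reactant end of the path; 0.5 kcal/mol or less counts as about the same. The calculation gives this ring opening a barrier of 28.4 kcal/mol in the gas phase. In acetonitrile the conductor-like model lowers the barrier by 1.7 kcal/mol and SMD lowers it by 0.7 kcal/mol. In toluene the conductor-like model lowers the barrier by 0.9 kcal/mol and SMD lowers it by 0.3 kcal/mol: the second counts as about the same as in the gas phase. Of the two solvents in the conductor-like model, acetonitrile gives the lower barrier, by 0.8 kcal/mol. Charges are IAO charges. The labelled atoms are C6, the methylene carbon, C7, the carbon with the ester groups, and N9, the nitrogen with the aryl ring; at them C7-C6 breaks and N9-C6 rises to a double bond. At the transition state the labelled atoms bear 0.12 e less charge, signs aside, than at the reactant end of the path. Take 100 steps computed alike whose labelled atoms bear over 0.10 e less charge, signs aside, at the transition state: acetonitrile in the conductor-like model lowers the barrier in 30 of them, leaves it about the same in 35 and raises it in 35; this step is among the 30 with the lower barrier; in SMD acetonitrile lowers this step's barrier.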